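A: In `O=[C:7]1[CH:5]=[C:8](c2ccccc2)[CH2:1]1>>O=[C:7]=[CH:5][C:8](c1ccccc1)=[CH2:1]` one bond has to break, C7-C1, and no bond forms between atoms that were apart.

B: That is one cut in a four-membered ring. Which atoms make up the ring?

A: Four carbons. C7 bears the carbonyl oxygen, C5 bears one hydrogen, C8 bears the phenyl group and C1 bears two hydrogens. The ring runs C7, C5, C8, C1 and back to C7, and its double bond is C5-C8.

B: Three ring bonds remain once C7-C1 is cut. What becomes of them?

A: All three change as drawn. C7-C5 rises to a double bond, so C7 carries two double bonds in the product, one to oxygen and one to C5. That is a ketene unit. In the same step C8-C1 rises to a double bond and C5-C8 drops to a single bond.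

B: So the chain reads ketene carbon C7, then C5, then C8 with its phenyl group, then the methylene end C1?

A: Yes, an open chain of those four carbons. The carbon-oxygen double bond is drawn on both sides, and the phenyl ring is drawn unchanged on C8 on both sides.

B: Does any hydrogen change its carbon, or does any atom leave?

A: Neither. C5 keeps its one hydrogen and C1 keeps its two. Both structures are drawn neutral, with no formal charge on any atom, and both hold the same atoms.

B: One molecule, then, with one saddle point between the ring and the chain.

A: No structure was relaxed in a solvent: each number there rests on single points at the gas-phase geometries and is set against the gas phase; energies are electronic, at B3LYP-D3(BJ)/def2-SVP, the barrier counted from the minimum at the reactant end of the path; 0.5 kcal/mol or less counts as about the same. The calculation gives the opening of the four-membered ring a barrier of 25.3 kcal/mol in the gas phase.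

B: The conductor-like model raises the barrier by 2.0 kcal/mol in acetonitrile and raises it by 1.1 kcal/mol in toluene.

A: SMD raises the barrier by 2.7 kcal/mol in acetonitrile and raises it by 2.0 kcal/mol in toluene.

B: For toluene SMD leaves the barrier 0.9 kcal/mol above the conductor-like model's, the larger of the two gaps between the models.

A: Charges are IAO charges. The labelled atoms are the carbonyl carbon C7, the ring carbon C5 with its one hydrogen, the phenyl-bearing carbon C8 and the methylene carbon C1; at them C7-C1 breaks, C7-C5 and C8-C1 each rise to a double bond, and C5-C8 drops to a single bond.

B: At the transition state the labelled atoms bear 0.19 e more charge, signs aside, than at the reactant end of the path. Of every 100 steps computed alike whose labelled atoms bear over 0.10 e more charge, signs aside, at the transition state, acetonitrile in the conductor-like model lowers the barrier in 64, leaves it about the same in 20 and raises it in 16: this step is one of the 16 with the higher barrier; in SMD acetonitrile raises this step's barrier.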